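`CC(=O)OC[C:4](=[O:9])[CH:2]=[C:5]=[O:8].[CH:6]#[CH:3]>>CC(=O)OC[c:4]1[o:9][cH:6][cH:3][c:5](=[O:8])[cH:2]1`

`COC[C:4](=[O:9])[CH:2]=[C:5]=[O:8].[CH:6]#[CH:3]>>COC[c:4]1[o:9][cH:6][cH:3][c:5](=[O:8])[cH:2]1`

Read from left to right, both reactions drawn here are of one class: each is a [4+2] cycloaddition of an alpha-oxoketene with an alkyne to a 4H-pyran-4-one.

The acetoxymethyl member and the methoxymethyl member share one partner, ethyne, whose carbons are C6 and C3. They also share one reacting chain in the other molecule: the ketone oxygen O9 on C4, then C2 with its hydrogen, then the ketene carbon C5, which carries O8. In each reaction two bonds form, O9-C6 and C5-C3, and no bond breaks. As drawn, O9-C4 drops to a single bond, C2-C5 drops to a single bond, C4-C2 rises to a double bond and C6-C3 drops to a double bond. O8 stays on C5 as a carbonyl oxygen. The one group that is changed stands on C4: an acetoxymethyl group in the acetoxymethyl member, a methoxymethyl group in the methoxymethyl member. C4 takes part in neither new bond, but it is bonded directly to O9, so the group sits next to an atom that gains a bond. Both groups begin with a methylene carbon and an ether-type oxygen; beyond that oxygen, one has an acetyl group and the other a methyl group. Each product holds a six-membered ring with one oxygen and a ring ketone, and it carries the group of its member unchanged.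

A gap is called only where it is larger than 1.0 kcal/mol; electronic energy and the gas phase hold for every barrier here; the two barriers have one kind of zero: the separated molecules; one set of geometries, from B3LYP-D3(BJ)/def2-SVP, serves both levels.

At M06-2X/def2-TZVP the calculation gives 23.5 kcal/mol for the acetoxymethyl member and 24.3 kcal/mol for the methoxymethyl member; at 0.8 kcal/mol apart the two are too close to call.

At ωB97M-V/def2-TZVP one finds a barrier of 22.5 kcal/mol for the acetoxymethyl member and of 23.8 kcal/mol for the methoxymethyl member: the two lie 1.3 kcal/mol apart, and the acetoxymethyl member has the lower barrier.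

Between M06-2X/def2-TZVP and ωB97M-V/def2-TZVP the two barriers move by -1.0 kcal/mol (the acetoxymethyl member) and -0.5 kcal/mol (the methoxymethyl member); the gap, the methoxymethyl member's barrier less the acetoxymethyl member's, goes from +0.8 kcal/mol to +1.3 kcal/mol: a move of 0.5 kcal/mol.

Among 333 counted pairs that 229 reactions of the class form, 0.9 kcal/mol is the median size of a barrier's move and 0.3 kcal/mol that of a gap's; eight of ten gaps move by 0.5 kcal/mol or less; the order that is called at M06-2X/def2-TZVP, in 231 pairs, stands at ωB97M-V/def2-TZVP in 212, is turned round in none and is too close to call in 19; this pair is one of those counted.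

When a further pair of the class is taken up, carry the gap over from M06-2X/def2-TZVP to ωB97M-V/def2-TZVP unchanged and allow 0.5 kcal/mol, which covers eight cases of ten; a barrier by itself moves by 0.9 kcal/mol in the median, at least twice as far as a gap (0.3 kcal/mol); these numbers are on the change of level alone, not on how true either level is.

The gap of this pair moves by 0.5 kcal/mol, which lies within the 0.5 kcal/mol of eight in ten; and an order that cannot be called at M06-2X/def2-TZVP is called at ωB97M-V/def2-TZVP: the lower barrier is the acetoxymethyl member's.

How often such an estimate holds was counted on some computed cases of the class; for further cases it may hold less often.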